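Question: for the rearrangement `CC(C)(C)[C@H:1]([CH:3]=[CH2:2])[O:6][C:8]#[N:5]>>CC(C)(C)/[CH:1]=[CH:3]/[CH2:2][N:5]=[C:8]=[O:6]`, how high is the barrier, how long are the two changing bonds at the saddle point, and where on the path does that saddle point lie?

The forecaster could see the two drawn structures, the bonds that change, and the method to be used; it could see no energy, no distance and no bond order. The drawn structures say this. In the reactant `[CH2:2]=[CH:3][C@H:1]([O:6][C:8]#[N:5])C(C)(C)C` the carbon C1 carries a tert-butyl group, the vinyl group made of C3 and C2, and the oxygen O6 of a cyanate group. In the product `CC(C)(C)/[CH:1]=[CH:3]/[CH2:2][N:5]=[C:8]=[O:6]` the nitrogen is attached to the former vinyl terminus. The O6-C1 bond breaks. The N5-C2 bond forms. C1-C3 rises to a double bond, and C3-C2 drops to a single bond. Inside the migrating group, C8-O6 rises to a double bond and N5-C8 drops to a double bond. The six reacting atoms C1, O6, C8, N5, C2 and C3 can close into a ring.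

The forecaster pictured a single sigmatropic shift of the allyl unit from oxygen to nitrogen through that ring. It reasoned that no charges or radicals have to be created, so the barrier should be of the kind that pericyclic shifts have, passable near room temperature. The forecaster judged the step to be strongly downhill, because it thought the isocyanate to be much more stable than the cyanate and the new internal trans alkene to be an added gain. The forecaster concluded from this that the transition state would be early. It expected the carbon-oxygen bond to be only somewhat stretched there, helped along by the tert-butyl group on C1. It expected the nitrogen-carbon contact to be still rather long, with bond making trailing bond breaking.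

Now the calculation, starting with the geometry. The optimised saddle point has a single imaginary frequency of 236i cm-1, and its reacting atoms form the ring of six atoms. The breaking bond starts from an O6-C1 distance of 1.49 Å at the reactant end of the path. The same bond shows an O6-C1 distance of 2.05 Å at the transition state. On this length, the forecast of 1.95 Å for O6-C1 was 0.10 Å too short, which counts as a hit. The next question is how close the nitrogen has come to the terminal carbon. The saddle point has an N5-C2 distance of 2.49 Å, against an N5-C2 distance of 1.44 Å at the product end of the path. The blind forecast of 2.20 Å for N5-C2 at the transition state was 0.29 Å too short.

How far have the bonds changed at that geometry? For what comes next, bond orders are Wiberg bond orders in the IAO basis and charges are IAO charges, at B3LYP-D3(BJ)/def2-SVP. The breaking bond keeps an O6-C1 bond order of 0.33 at the transition state, and the new contact has reached an N5-C2 bond order of 0.16. O6-C1 has covered 60% of the way to its product bond order, while N5-C2 has covered 16% of the way to its product bond order. The allyl part shows a C1-C3 bond order of 1.34 and a C3-C2 bond order of 1.63. As for the pair of bonds that are made and broken, the two forming and breaking bonds have made 38% of their change in bond order on average. Concerning the place of the saddle point on the path: the blind forecast that the transition state would be early holds: the transition state is early.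

What remains is the energy. By convention, the level is B3LYP-D3(BJ)/def2-TZVP//B3LYP-D3(BJ)/def2-SVP in the gas phase and the energies are given in enthalpy, unless something else is named; a barrier is counted from the minimum at the reactant end of the path. The whole step comes with a reaction energy of -27.1 kcal/mol in enthalpy between the minima at the two ends of the path at B3LYP-D3(BJ)/def2-TZVP//B3LYP-D3(BJ)/def2-SVP in the gas phase. The climb to the saddle point is a barrier of 9.4 kcal/mol in enthalpy above the minimum at the reactant end of the path at B3LYP-D3(BJ)/def2-TZVP//B3LYP-D3(BJ)/def2-SVP in the gas phase. Set against this value, the blind forecast of 20.0 kcal/mol for the barrier in enthalpy above the minimum at the reactant end of the path at B3LYP-D3(BJ)/def2-TZVP//B3LYP-D3(BJ)/def2-SVP in the gas phase was 10.6 kcal/mol too high.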